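We start with nothing but the drawing: `C1CC[CH:4]=[N+:6]([O-:8])C1.C/[CH:3]=[CH:7]\CC#N>>C[C@@H:3]1[C@@H:4]2CCCC[N:6]2[O:8][C@@H:7]1CC#N`. The forecaster reasoned that both new bonds should form in one transition state. As drawn, from left to right, this step is a 1,3-dipolar cycloaddition of a nitrone to an alkene. Partner A is `[O-:8][N+:6]1=[CH:4]CCCC1`, which bears C4, N6 and O8, and partner B is `C/[CH:3]=[CH:7]\CC#N`, which bears C3 and C7.

Let us read the structures on the board before anything else. In partner A, a six-membered ring holds N6 and C4, with a double bond between them. O8 hangs on N6, and the formal charges sit on that pair: plus on N6, minus on O8. In partner B, C3 carries a methyl group and C7 carries a methylene that bears the cyano group. C4-C3 forms and O8-C7 forms, so a five-membered ring of C3, C4, N6, O8 and C7 closes onto the six-membered ring. C4-N6 drops to a single bond, and C3-C7 drops to a single bond.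

Now we follow the forecaster a little further. The forecaster judged the alkene to be essentially unactivated. It reasoned that the cyano group should pull only inductively from one methylene away and that the methyl group should be a weak donor. With so little polarization, the two partial bonds should be comparable in progress. The forecaster expected the carbon-carbon bond to be the shorter of the two. Neither bond was expected near its final length, and the forecaster concluded that the transition state should be central. For the climb, the forecaster argued that a cyclic nitrone should bend into the forming ring more easily than an acyclic one. It also reasoned that a substituent on each alkene carbon should raise the barrier relative to a terminal alkene. The ordering of the two partners was expected to contribute a good part of the free energy barrier.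

So we go to the saddle point itself, which has a single imaginary frequency of 417i cm-1. The optimised structure shows C4-C3 measuring 2.11 Å at the transition state. The forecast of 2.15 Å for C4-C3 came out 0.04 Å too long, which counts as a hit. Across the forming ring, the calculation has O8-C7 measuring 1.99 Å. Concerning the oxygen end, the forecast of 2.25 Å for O8-C7 came out 0.26 Å too long. The guess that the carbon-carbon bond would be the shorter of the forming bonds did not hold. For comparison, the finished ring has C4-C3 measuring 1.55 Å at the product end of the path and O8-C7 measuring 1.41 Å.

Lengths are one ruler, and bond orders are another: bond orders are Wiberg bond orders in the IAO basis and charges are IAO charges, at B3LYP-D3(BJ)/def2-SVP. On that ruler the saddle point carries a C4-C3 bond order of 0.46 at the transition state and an O8-C7 bond order of 0.42. The bonds of the old framework stand at a C4-N6 bond order of 1.30, a C3-C7 bond order of 1.40 and an O8-N6 bond order of 1.18. How far along is that? C4-C3 has made 48% of its change in bond order, and O8-C7 has made 44% of its change in bond order. On average the two forming bonds stand at 46% of their change in bond order. The blind forecast that the transition state would be central holds: this is a central transition state. C4-C3 and O8-C7 are about equally far along at the transition state. In the motion across the saddle point, C4-C3 makes up 56% of the stretching of the two forming bonds in the imaginary mode, and O8-C7 makes up 44% of the stretching of the two forming bonds in the imaginary mode.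

What about charge? Take the oxygen: the path has -0.55 e on O8 at the reactant end of the path and then -0.43 e on O8 at the transition state. The carbon it bonds to has -0.15 e on C7 at the reactant end of the path and then -0.05 e on C7 at the transition state. Between the molecules, the saddle point has a net charge of 0.01 e on partner A at the transition state and a net charge of -0.01 e on partner B at the transition state. On the orbital side, the gap from the HOMO of partner B to the LUMO of partner A at B3LYP-D3(BJ)/def2-SVP, 7.0 eV, is larger than the gap from the HOMO of partner A to the LUMO of partner B at B3LYP-D3(BJ)/def2-SVP, 5.4 eV.

Now we can ask what all this costs. What follows is free energy (harmonic, 1 M) at ωB97M-V/def2-TZVP on geometries from B3LYP-D3(BJ)/def2-SVP in the gas phase, with each barrier counted from the complex of the two partners, wherever nothing else is named. The path computed for this step runs through the endo saddle point, though the exo one is lower in energy. We begin with the price of deforming each molecule: the electronic distortion energy of partner A at B3LYP-D3(BJ)/def2-SVP in the gas phase, 17.2 kcal/mol, is larger than that of partner B, 15.8 kcal/mol. Against that price stands an electronic interaction energy of -25.0 kcal/mol between the two distorted partners at the transition state at B3LYP-D3(BJ)/def2-SVP in the gas phase. Looking past the saddle point, the step closes with a -12.3 kcal/mol reaction energy in free energy (harmonic, 1 M) between the minima at the two ends of the path at ωB97M-V/def2-TZVP//B3LYP-D3(BJ)/def2-SVP in the gas phase. That leaves the height of the climb from the complex. Keeping the structures of the saddle point and of the minima on both sides as B3LYP-D3(BJ)/def2-SVP gave them, the barrier in free energy (harmonic, 1 M) above the complex of the two partners in the gas phase is 24.9 kcal/mol at B3LYP-D3(BJ)/def2-SVP, 29.1 kcal/mol at B3LYP/6-31G(d), 29.7 kcal/mol at M06-2X/def2-TZVP, 25.3 kcal/mol at PBE0-D3(BJ)/def2-TZVP and 28.3 kcal/mol at ωB97M-V/def2-TZVP. The blind forecast of 25.0 kcal/mol for the barrier in free energy (harmonic, 1 M) above the complex of the two partners at ωB97M-V/def2-TZVP//B3LYP-D3(BJ)/def2-SVP in the gas phase came out 3.3 kcal/mol too low.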